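I begin with what the forecaster could see. It had the two drawn structures, the bonds that change, the method and the medium. It had no number from any calculation.

I look at the same drawings. The reactant is `CC(N)C#CO`, with labels `C[CH:1]([C:8]#[C:4]O)[NH2:2]`. C1 bears a methyl group, the amino nitrogen N2, the hydrogen H1 and the alkyne carbon C8. C8 is triply bonded to C4, and C4 bears the hydroxy group. The product is `[H]/[O+]=[C-:4]/[CH:8]=[C:1](/C)[NH2:2]`. Now I set the two drawings side by side. C1-H1 breaks. C8-H1 forms. C1-C8 rises to a double bond, C4-C8 drops from a triple to a single bond, and the bond from C4 to oxygen rises to a double bond as drawn. H1, C1 and C8 are the three reacting atoms, so they make a ring of three atoms at the saddle point. That much I commit to.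

Now the reasoning of the forecaster. The forecaster pictured C4 in the product as a divalent carbon next to oxygen. The forecaster reasoned that turning an alkyne into such a carbon should cost energy. It thought the hydroxy and amino groups would soften that cost, and it still expected the product to lie above the reactant. The forecaster concluded that the transition state should therefore be late. The forecaster inferred that H1 should already stand closer to C8 than to C1. For the height, the forecaster argued that a saturated carbon giving up a hydrogen to a triply bonded carbon should be costly. It expected the amino group to help only a little with that.

Next I turn to the saddle point itself, geometry before energy. The calculation gives lengths of 1.31 Å for C8-H1 and 1.43 Å for C1-H1 at the transition state. For anything beyond lengths I need a convention: by bond order is meant the Wiberg bond order in the IAO basis, by charge the IAO charge, at B3LYP-D3(BJ)/def2-SVP on the data set's geometries. With that fixed, the calculation gives C8-H1 with a bond order of 0.42 at the transition state and C1-H1 with a bond order of 0.41. On the share of change in each: C8-H1 has made 45% of its change in bond order, and C1-H1 has made 56% of its change in bond order. The neighbouring bonds come next, and the calculation gives C4-C8 with a bond order of 2.04, C1-C8 with a bond order of 1.17 and C1-N2 with a bond order of 1.19.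

Now I need energies, and a convention for them: unless something else is named, an energy here is an electronic energy at B3LYP-D3/TZVP in the gas phase, and a barrier is counted from the reactant as the data set optimised it on its own. The energies are the RGD1 data set's own, at B3LYP-D3/TZVP; the set assigned the saddle point to this reaction with a trained classifier and reports no path followed from it at a DFT level; bond orders and charges are ours, at B3LYP-D3(BJ)/def2-SVP on the data set's geometries. For the forward direction the calculation gives a barrier of 50.0 kcal/mol in electronic energy at B3LYP-D3/TZVP in the gas phase (above the reactant as the data set optimised it on its own). For the balance of the two sides it gives a reaction energy of -2.3 kcal/mol in electronic energy at B3LYP-D3/TZVP in the gas phase (between the molecules of the two sides, each as the data set optimised it on its own). At this level, the calculation does not bear out the forecaster's guess that the product would lie above the reactant. For the way back it gives a reverse barrier of 52.3 kcal/mol in electronic energy at B3LYP-D3/TZVP in the gas phase (above the product as the data set optimised it on its own).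

I go through the verdicts one by one. On the forming bond: the blind forecast of 1.28 Å for C8-H1 at the transition state came out 0.03 Å too short, which counts as a hit. On the breaking bond: the forecast of 1.42 Å for C1-H1 came out 0.01 Å too short, which counts as a hit. On the look of the saddle point: the blind forecast that the transition state would be late does not hold: the transition state is central. On the height: the blind forecast of 68.0 kcal/mol for the barrier in electronic energy at B3LYP-D3/TZVP in the gas phase (above the reactant as the data set optimised it on its own) came out 18.0 kcal/mol too high.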